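In `C[C:7]1=[C:3](C=O)[C:4](=[O:2])[C:6](=[O:8])[O:10]1>>C[C:7]([C:3](C=O)=[C:4]=[O:2])=[O:10].[C-:6]#[O+:8]`, a methyl group sits on C7 and a formyl group on C3, the two carbons of the ring double bond, while C4 carries the ketone oxygen O2 and C6 carries the carbonyl oxygen O8. The step drawn here, read from left to right, is a loss of carbon monoxide from a furan-2,3-dione to an alpha-oxoketene. The reactant `C[C:7]1=[C:3](C=O)[C:4](=[O:2])[C:6](=[O:8])[O:10]1` is a five-membered ring of C7, C3, C4, C6 and O10, with O10 joined to both C6 and C7. C6 is thus the carbonyl carbon of a cyclic ester, and its neighbour in the ring on the other side is the ketone carbon C4. Two ring bonds break: O10-C6 and C6-C4. C6 leaves with O8 as `[C-:6]#[O+:8]`, drawn with a negative charge on C6 and a positive charge on O8, and C6-O8 rises to a triple bond. The rest of the ring opens to the chain `C[C:7](=[O:10])[C:3](=[C:4]=[O:2])C=O`. In that chain, O10-C7 rises to a double bond, and C7 with its methyl group and O10 is now an acetyl group. C3-C7 drops to a single bond. C4-C3 rises to a double bond, and C3, C4 and O2 make up the ketene unit, with the acetyl carbon C7 and the formyl carbon both bonded to C3. Barriers are heights above the reactant at its lowest located minimum; the geometries are those optimised in the gas phase, and a solvent model enters by single-point energies on them; the level is B3LYP-D3(BJ)/def2-SVP throughout, and the kind of energy is electronic. This step's barrier stands at 29.9 kcal/mol in a conductor-like polarizable continuum model of acetonitrile and at 31.4 kcal/mol in the SMD (solvation model based on density) continuum model of acetonitrile: a change of +1.5 kcal/mol. In the class as counted, 368 steps, the barrier shifts by a median of +1.2 kcal/mol, in eight of ten steps by +0.9 kcal/mol to +1.5 kcal/mol; this step belongs to those counted and lies at the upper edge of that span. If a further step of this class is in question, add 1.2 kcal/mol to its barrier in the conductor-like model of acetonitrile to estimate the one in the SMD model of acetonitrile, plus or minus 0.3 kcal/mol (so far does the span reach from its median); what the margin covers is the shift's spread among the counted steps, not a model's error. On the present step 29.9 kcal/mol plus 1.2 kcal/mol comes out at 31.1 kcal/mol, while the SMD model of acetonitrile gives 31.4 kcal/mol; the two lie 0.3 kcal/mol apart, inside the margin; the barrier in the conductor-like model of acetonitrile, left as it is, lies 1.5 kcal/mol from the value computed in the SMD model of acetonitrile.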